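The step as drawn: `CS/[CH:2]=[CH:1]/[CH:9]=[CH2:8].Fc1cc(F)cc([CH:5]=[O:3])c1>>CS[C@H:2]1[CH:1]=[CH:9][CH2:8][C@@H:5](c2cc(F)cc(F)c2)[O:3]1`. C2 carries the methylthio group and sits at one end of the diene. C8 is the bare methylene end at the other. C5 is the aldehyde carbon, double-bonded to O3, and it carries the aryl ring with its two fluorines.

As drawn, from left to right, this step is a hetero-Diels-Alder reaction of a diene with a heterodienophile.

C8-C5 forms. C2-O3 forms. That makes two new bonds and a product ring of six atoms: O3, C2, C1, C9, C8 and C5. C9-C1 rises to a double bond. C1-C2 drops to a single bond, C8-C9 drops to a single bond, and C5-O3 drops to a single bond.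

How high is the climb? The forecaster reasoned that the methylthio group should raise the diene's filled orbital and concentrate its coefficient at C8. It reasoned that this should match C8 with the electrophilic C5. The forecaster thought the two fluorines should lower the aldehyde's empty orbital and the barrier with it. From these effects the forecaster inferred a figure for the barrier. On the energy of reaction, the forecaster reasoned that the strong carbonyl pi bond should leave less gain than an all-carbon partner would give. The forecaster reasoned that lost conjugation between aldehyde and ring should shrink that gain further. It still expected a clearly downhill step. It expected a small extra gain from the methylthio group beside oxygen.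

Now I need a convention. What follows is electronic energy at ωB97M-V/def2-TZVP on geometries from B3LYP-D3(BJ)/def2-SVP in the gas phase, with each barrier counted from the separated molecules, wherever nothing else is named. The calculation gives an 18.2 kcal/mol barrier above the separated molecules, in electronic energy at ωB97M-V/def2-TZVP//B3LYP-D3(BJ)/def2-SVP in the gas phase. The blind forecast of 22.0 kcal/mol for the barrier in electronic energy above the separated molecules at ωB97M-V/def2-TZVP//B3LYP-D3(BJ)/def2-SVP in the gas phase proved 3.8 kcal/mol too high.

I stay on this saddle point and change the kind of energy. Next comes a 20.1 kcal/mol barrier above the separated molecules, in electronic energy with zero-point energy at ωB97M-V/def2-TZVP//B3LYP-D3(BJ)/def2-SVP in the gas phase. Then I reach a 19.2 kcal/mol barrier above the separated molecules, in enthalpy at ωB97M-V/def2-TZVP//B3LYP-D3(BJ)/def2-SVP in the gas phase. The next entry is a 34.3 kcal/mol barrier above the separated molecules, in free energy (harmonic, 1 atm) at ωB97M-V/def2-TZVP//B3LYP-D3(BJ)/def2-SVP in the gas phase. Its partner with the other treatment of low modes is a 35.1 kcal/mol barrier above the separated molecules, in free energy (low modes after Grimme, 1 atm) at ωB97M-V/def2-TZVP//B3LYP-D3(BJ)/def2-SVP in the gas phase.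

For dissolved species the standard state of a free energy is a unit molar concentration of each species, in place of a fixed gas pressure. On that footing I get a 32.4 kcal/mol barrier above the separated molecules, in free energy (harmonic, 1 M) at ωB97M-V/def2-TZVP//B3LYP-D3(BJ)/def2-SVP in the gas phase. I also get a 33.2 kcal/mol barrier above the separated molecules, in free energy (low modes after Grimme, 1 M) at ωB97M-V/def2-TZVP//B3LYP-D3(BJ)/def2-SVP in the gas phase.

What does the method change? Level after level on the same structures (the saddle point and the minima on both sides, from B3LYP-D3(BJ)/def2-SVP), the barrier in electronic energy above the separated molecules in the gas phase reads 13.8 kcal/mol at B3LYP-D3(BJ)/def2-SVP, 13.6 kcal/mol at B3LYP-D3(BJ)/6-31G(d), 17.4 kcal/mol at B3LYP-D3(BJ)/def2-TZVP, 17.5 kcal/mol at ωB97X-D/6-311+G(d,p) and 18.2 kcal/mol at ωB97M-V/def2-TZVP. I take the shifts one at a time. Set against B3LYP-D3(BJ)/def2-SVP, B3LYP-D3(BJ)/6-31G(d)//B3LYP-D3(BJ)/def2-SVP moves the barrier, counted from the separated molecules, by 0.2 kcal/mol: the two values count as about the same; both barriers are in electronic energy in the gas phase. Then, set against B3LYP-D3(BJ)/def2-SVP, B3LYP-D3(BJ)/def2-TZVP//B3LYP-D3(BJ)/def2-SVP raises the barrier, counted from the separated molecules, by 3.6 kcal/mol; both barriers are in electronic energy in the gas phase. Last, set against B3LYP-D3(BJ)/def2-SVP, ωB97X-D/6-311+G(d,p)//B3LYP-D3(BJ)/def2-SVP raises the barrier, counted from the separated molecules, by 3.7 kcal/mol; both barriers are in electronic energy in the gas phase.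

Where does the step lead? I note a reaction energy that comes to -13.2 kcal/mol between the minima at the two ends of the path, in electronic energy at B3LYP-D3(BJ)/def2-SVP in the gas phase. I find a reaction energy that comes to -17.1 kcal/mol between the minima at the two ends of the path, in electronic energy at ωB97M-V/def2-TZVP//B3LYP-D3(BJ)/def2-SVP in the gas phase. I end on a reaction energy that comes to -24.7 kcal/mol between the separate, relaxed molecules of the two sides, in electronic energy at ωB97M-V/def2-TZVP//B3LYP-D3(BJ)/def2-SVP in the gas phase. The blind forecast of -17.0 kcal/mol for the reaction energy in electronic energy between the separate, relaxed molecules of the two sides at ωB97M-V/def2-TZVP//B3LYP-D3(BJ)/def2-SVP in the gas phase proved 7.7 kcal/mol too high.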